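Notes to self. Start at the reactant end, where every bond is as drawn on the left: `CC/[CH:6]=[N+:9](/C)[O-:3].CN(C)C(=O)[C:1]#[N:2]>>CC[C@@H:6]1[N:9](C)[O:3][C:1](C(=O)N(C)C)=[N:2]1`. As drawn, from left to right, this step is a 1,3-dipolar cycloaddition of a nitrone to a cyano group.

Nitrone side: C6 carries an ethyl group and one hydrogen and is double-bonded to N9. N9 carries a methyl group and O3, and by formal charge N9 is positive and O3 negative. So C6, N9 and O3 make a chain of three atoms. Other partner: C1 is triple-bonded to N2, and on its other side C1 holds the carbonyl carbon of the dimethylamide group. That gives a pair of atoms, C1 and N2. The dimethylamide group is still on C1 on the right, drawn the same.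

Reading across the arrow, two bonds form: C6-N2 and O3-C1. Worth keeping straight: the oxygen end of the chain goes to the carbon of the pair, and the carbon end of the chain goes to the nitrogen of the pair. C6-N9 drops to a single bond. N2-C1, triple on the left, is a double bond on the right. The product has a ring of five atoms, running C6, N9, O3, C1, N2 and back to C6. On the right, N9 and O3 carry no formal charge, and O3 bridges N9 and C1. C6 keeps its ethyl group and its hydrogen, and N9 keeps its methyl group.

Two conventions for everything below. The level is B3LYP-D3(BJ)/def2-SVP in the gas phase, the energies are given in electronic energy and a barrier is counted from the complex of the two partners, unless something else is named. By bond order is meant the Wiberg bond order in the IAO basis.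

What do C6-N2 and O3-C1 look like partway through the stretch? Once 51% of the stretch of the path in which the bonds change lies behind, the electronic energy at B3LYP-D3(BJ)/def2-SVP in the gas phase has come to 20.3 kcal/mol above the complex of the two partners; C6-N2 measures 2.03 Å (bond order 0.38), O3-C1 measures 1.95 Å (0.37).

Where does the transition state lie? The transition state is reached at 54% of the stretch of the path in which the bonds change.

How high is it? The calculation gives a 20.5 kcal/mol barrier in electronic energy above the complex of the two partners at B3LYP-D3(BJ)/def2-SVP in the gas phase. Beside it stands a 21.3 kcal/mol barrier in electronic energy above the complex of the two partners at ωB97M-V/def2-TZVP//B3LYP-D3(BJ)/def2-SVP in the gas phase.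

Early, central or late, going by how far the forming bonds have come? Early or late is judged here by the bond orders: on average the two forming bonds have come 41% of their way at the transition state (early under 40%, late over 60%), which makes it central; the place on the way, in per cent of the stretch, is a second measure. Along the path the bonds change in one stage.

Further along the stretch, what do C6-N2 and O3-C1 measure? Once 99% of the stretch of the path in which the bonds change lies behind, the electronic energy at B3LYP-D3(BJ)/def2-SVP in the gas phase has come to 6.8 kcal/mol below the complex of the two partners; C6-N2 measures 1.51 Å (bond order 0.95), O3-C1 measures 1.39 Å (1.01). The path goes on beyond the point at 99% of that stretch: the energy there is still 5.7 kcal/mol above the minimum at the product end of the path. The step comes out with a reaction energy of -12.5 kcal/mol in electronic energy between the minima at the two ends of the path at B3LYP-D3(BJ)/def2-SVP in the gas phase.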